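Each reactant, `CC(=O)OC[C:1]1=[CH:6][C@H:3](C)[S:9](=O)(=O)[CH2:5]1` or `C[C@H:3]1[CH:6]=[C:1](c2ccco2)[CH2:5][S:9]1(=O)=O`, is a five-membered ring in which a sulfone sulfur, S9, is joined to C3 and C5. C3 carries a methyl group, and C1 and C6 share the ring's double bond. In the step, C3-S9 and C5-S9 break and sulfur dioxide leaves; C3-C6 rises to a double bond, C1-C5 rises to a double bond, and C6-C1 drops to a single bond. The pair differs at C1 alone, which carries an acetoxymethyl group in one member and a 2-furyl group in the other. C1 holds no bond to sulfur, but it stands next to C5, an atom that loses its bond to S9. The acetoxymethyl group reaches C1 through a methylene carbon, and the 2-furyl ring is attached to C1 directly.

The forecaster pictured C3, C6, C1 and C5 as partway to a delocalised diene at the transition state. It reasoned that a group on C1 able to share electrons with that system would lower the energy of that state. The 2-furyl ring was expected to spread its electron density over the growing pi system. The forecaster judged that the acetoxymethyl group could not conjugate through its methylene carbon and would act as a weak inductive withdrawer. The forecaster reasoned that the effect would reach the breaking bonds through the pi system alone. The forecaster expected the 2-furyl member to have the lower barrier, and it guessed a figure for the gap.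

Barriers are counted from the reactant at its lowest located minimum; unless something else is named they are given in electronic energy, in the gas phase, at ωB97M-V/def2-TZVP//B3LYP-D3(BJ)/def2-SVP. The blind forecast that the 2-furyl member would have the lower barrier does not hold: the barrier in electronic energy above the reactant at its lowest located minimum at ωB97M-V/def2-TZVP//B3LYP-D3(BJ)/def2-SVP in the gas phase for the 2-furyl member, 33.3 kcal/mol, is higher than that for the acetoxymethyl member, 30.7 kcal/mol. On the size of the difference, the blind forecast of 1.5 kcal/mol for the gap by which the 2-furyl member would lie below the other, both barriers taken in electronic energy above the reactant at its lowest located minimum at ωB97M-V/def2-TZVP//B3LYP-D3(BJ)/def2-SVP in the gas phase, came out 4.1 kcal/mol too large. In the calculation, the barrier in electronic energy above the reactant at its lowest located minimum at ωB97M-V/def2-TZVP//B3LYP-D3(BJ)/def2-SVP in the gas phase of the 2-furyl member lies 2.6 kcal/mol above that of the acetoxymethyl member.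

For the transition states, by bond order is meant the Wiberg bond order in the IAO basis, at B3LYP-D3(BJ)/def2-SVP. The group on C1 stands next to C5. The bond to ask about next is C5-S9. At the two saddle points, the share of its change in bond order that C5-S9 has made at the transition state of the acetoxymethyl member, 47%, is larger than that at the transition state of the 2-furyl member, 35%. Within the 2-furyl member, at the transition state of the 2-furyl member, C5-S9 is less advanced than C3-S9. In the remaining measures of progress, the two members are about the same in the mean share of their change in bond order that the two breaking bonds have made and the share of its change in bond order that C3-S9 has made, all at the transition state. How evenly do the bonds change? The synchronicity at the transition state of the acetoxymethyl member, 0.87, is larger than that at the transition state of the 2-furyl member, 0.70. Along the path, the transition state is central in both members. For the finished step, the reaction energy in electronic energy between the separate, relaxed molecules of the two sides at ωB97M-V/def2-TZVP//B3LYP-D3(BJ)/def2-SVP in the gas phase for the 2-furyl member, 20.1 kcal/mol, is higher than that for the acetoxymethyl member, 17.7 kcal/mol. For comparison, the barrier in electronic energy above the reactant at its lowest located minimum at B3LYP-D3(BJ)/def2-SVP in the gas phase for the acetoxymethyl member, 16.2 kcal/mol, is lower than that for the 2-furyl member, 19.6 kcal/mol.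

Does the share made by C5-S9 at the transition state go along with the barrier?

In this pair the lower barrier in electronic energy above the reactant at its lowest located minimum at ωB97M-V/def2-TZVP//B3LYP-D3(BJ)/def2-SVP in the gas phase goes with the larger share of its change in bond order that C5-S9 has made at the transition state.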